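Let us begin with what stands on the board. The molecule is a four-membered ring with a ketone in it: `C[C@@:9]1(Br)[CH:5]=[CH:2][C:3]1=O`. C3 carries the carbonyl oxygen, and its ring neighbour C9 carries a methyl group and a bromine atom. C9 is joined to C5 as well, C5 and C2 share the ring's double bond, and C2 closes the circuit back to C3. We therefore have the carbon with both substituents standing directly beside the carbonyl carbon, and the bond between those two atoms is the one we care about.

Now we draw the reaction: `C[C@@:9]1(Br)[CH:5]=[CH:2][C:3]1=O>>C/[C:9](Br)=[CH:5]/[CH:2]=[C:3]=O`. C3-C9 breaks and the ring opens. Around that break the drawing reorganises. C3-C2 rises to a double bond, and this gives the ketene end of the chain. C5-C9 rises to a double bond, and C2-C5 drops to a single bond.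

Where is the fork, then? It lies in the new alkene. C9 keeps its methyl group and its bromine atom, and these can end up two ways round. Here is the second path as drawn: `C[C@:9]1(Br)[CH:5]=[CH:2][C:3]1=O>>C/[C:9](Br)=[CH:5]\[CH:2]=[C:3]=O`. The reactants drawn for the two paths are mirror images, but either enantiomer can take either path. The bonds that change are the same on both paths, so we tell the paths apart by name. In the Z-alkene, `C/[C:9](Br)=[CH:5]/[CH:2]=[C:3]=O`, the bromine atom stands on the same side of C5-C9 as C2. In the E-alkene, `C/C(Br)=C\C=C=O`, the methyl group stands on that side.

That leaves us with three questions for the board. How stretched is C3-C9 when each path reaches its saddle point? How high is each barrier? And what differs between the two transition states?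

We take the geometries in turn. The optimised saddle point on the first path has C3-C9 measuring 2.16 Å at the Z-alkene transition state. On the second path the calculation finds C3-C9 measuring 2.12 Å at the E-alkene transition state.

Next come the heights, and we fix our convention for them: unless something else is named, an energy here is an electronic energy at ωB97M-V/def2-TZVP on geometries from B3LYP-D3(BJ)/def2-SVP in the gas phase and a barrier is counted from the reactant at its lowest located minimum. In the calculation, from the Z-alkene path to the E-alkene path the barrier in electronic energy above the reactant at its lowest located minimum at ωB97M-V/def2-TZVP//B3LYP-D3(BJ)/def2-SVP in the gas phase goes down by 5.6 kcal/mol, from 34.9 kcal/mol to 29.3 kcal/mol. As a verdict on the pair, the E-alkene path is favoured over the Z-alkene path, of the paths computed.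

What sets the two saddle points apart? We return to the breaking bond, where C3-C9 at the E-alkene transition state, 2.12 Å, is shorter than that bond at the Z-alkene transition state, 2.16 Å.

Where does each saddle point stand between the ring and the open chain, and what do the atoms of the breaking bond carry? Before we answer, a word on definitions: charges are IAO charges and bond orders are Wiberg bond orders in the IAO basis, at B3LYP-D3(BJ)/def2-SVP. On position, the transition state is late in both paths. On the two ends of the breaking bond, the two paths are about the same in the charge on C3 and the charge on C9, all at the transition state.

Now we turn to the two ketene products themselves. Computed for the whole step, the reaction energy in electronic energy between the reactant and the product, each at its lowest located minimum at ωB97M-V/def2-TZVP//B3LYP-D3(BJ)/def2-SVP in the gas phase on the E-alkene path, -2.4 kcal/mol, is higher than that on the Z-alkene path, -4.5 kcal/mol.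

One last question remains for us: how do the two barriers look at the level used for the geometries? There, the barrier in electronic energy above the reactant at its lowest located minimum at B3LYP-D3(BJ)/def2-SVP in the gas phase on the E-alkene path, 26.1 kcal/mol, is lower than that on the Z-alkene path, 31.8 kcal/mol.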